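What happens when this nitrone meets cyclopropene, and what barrier do I give the step?

Start with the structures as drawn, and with what sits on and next to the reacting atoms: `C/[N+:6]([O-:4])=[CH:8]/c1cccc(Cl)c1.C1[CH:3]=[CH:2]1>>C[N:6]1[O:4][C@@H:2]2C[C@@H:3]2[C@@H:8]1c1cccc(Cl)c1`. As drawn, from left to right, this step is a 1,3-dipolar cycloaddition of a nitrone to an alkene.

Take the nitrone first. Its reacting atoms run O4, N6, C8. O4 carries a negative formal charge and is bonded to N6 alone. N6 carries the positive formal charge, bears a methyl group and has a double bond to C8. C8 bears one hydrogen and a phenyl ring with chlorine at a meta position. No atom of that phenyl ring is among the labelled atoms.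

Now the other partner. Cyclopropene is a three-membered ring. C2 and C3 are joined by its double bond, and each bears one hydrogen. The third ring atom is a methylene carbon bonded to C2 and to C3. It carries no label, and it stays bonded to both through the step.

Which bonds change? Two bonds form. C8-C3 forms between the carbon end of the nitrone and one alkene carbon, and O4-C2 forms between the oxygen and the other alkene carbon. C8-N6 drops to a single bond, and C3-C2 drops to a single bond. The transition state is exo, and at that saddle point the reacting atoms form a ring of five atoms.

What is new in the product is a five-membered ring of N6, O4, C2, C3 and C8, which shares C2-C3 with the three-membered ring. Its formal charges are gone, and C2, C3 and C8 are stereocentres as drawn.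

On geometries from B3LYP-D3(BJ)/def2-SVP throughout: electronic energies in the gas phase, with barriers from the separated molecules. 12.9 kcal/mol at B3LYP/def2-SVP, 4.2 kcal/mol at B3LYP-D3(BJ)/def2-SVP: this step's barrier moves by -8.7 kcal/mol between the two. For that change the class's median is -8.6 kcal/mol over 299 steps computed alike; eight of ten lie between -10.1 kcal/mol and -7.3 kcal/mol; this step lies inside that span. For a next step of this class computed alike: add the class's median to the barrier at B3LYP/def2-SVP and allow for 1.5 kcal/mol: so near the sum came to the barrier at B3LYP-D3(BJ)/def2-SVP in eight of ten or more of these steps. On this step itself 12.9 kcal/mol with the median added gives 4.3 kcal/mol, 0.1 kcal/mol from the 4.2 kcal/mol at B3LYP-D3(BJ)/def2-SVP: within that allowance.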